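The bonds to be made and broken can be read from the reaction as drawn: `C[C:8](/[CH:5]=[C:7](/c1cccc(F)c1)[CH:3]=[CH2:2])=[C:9]=O>>C[C:8]1=[CH:5][C:7](c2cccc(F)c2)=[CH:3][CH2:2][C:9]1=O`. As drawn, from left to right, this step is a six-electron ring closure of a dienylketene to a cyclohexa-2,4-dienone.

One bond has to be made, C9-C2, and no atom has to lose its link to a partner. The reactant is an open chain of six carbons with three double bonds along it, plus a fourth to oxygen. C9 is the ketene carbon, double-bonded to its oxygen and to C8. C8 carries a methyl group and is singly bonded to C5. C5 has one hydrogen and is double-bonded to C7. C7 carries a fluorophenyl group, with the fluorine meta to the point of attachment, and is singly bonded to C3. C3 has one hydrogen and is double-bonded to C2, a methylene end with two hydrogens. The new bond C9-C2 joins the two ends of that chain. In the same step, C9-C8 drops to a single bond, C8-C5 rises to a double bond, C5-C7 drops to a single bond, C7-C3 rises to a double bond, and C3-C2 drops to a single bond. In the product, C9 is a ring ketone carbon bonded to C8 and C2, and C2 is a ring methylene bonded to C9 and C3.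

The geometries are those optimised in the gas phase, and a solvent model enters by single-point energies on them; the zero of every barrier is the minimum at the reactant end of the path; one level serves throughout, B3LYP-D3(BJ)/def2-SVP, and the energies are electronic. The barrier of this step is 6.3 kcal/mol in the gas phase, 5.8 kcal/mol in a conductor-like polarizable continuum model of acetonitrile, a shift of -0.5 kcal/mol with the change of medium. Looking at all 67 counted steps of this class, a median shift of -0.4 kcal/mol is found, and a span of -0.5 kcal/mol to -0.1 kcal/mol for eight of ten; this step is one of the counted; it lies at the lower edge of that span. Should a further step of the class come up, take 0.4 kcal/mol off the value in the gas phase, and the result estimates that step's barrier in the conductor-like model of acetonitrile; that estimate has a margin of 0.3 kcal/mol, the farthest that the span runs from its median; the margin is on the shift alone, not on how true the continuum model is; with 0.3 kcal/mol of margin on 0.4 kcal/mol, eight cases of ten share the sign of the shift, while its size runs from -0.5 kcal/mol to -0.1 kcal/mol. Carried out on this step, the rule gives 6.3 kcal/mol less 0.4 kcal/mol, that is 5.9 kcal/mol, beside 5.8 kcal/mol computed in the conductor-like model of acetonitrile; the two lie 0.1 kcal/mol apart, inside the margin; had nothing been taken off, 0.5 kcal/mol would lie between the two.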